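Let us start with what both paths have on the board. We have two molecules, `FC(F)(F)[C:3]#[N+:9][O-:2]` and `CC/[CH:8]=[CH:7]\C`, and whichever way they meet, the same atoms do the work. The first molecule offers a chain of three atoms, C3, N9 and O2, with the trifluoromethyl group on C3, the formal plus charge on N9 and the formal minus charge on O2. The second offers a double bond between C7 and C8, where C7 bears a methyl group and C8 an ethyl group. Each end of the chain has to find a partner on that double bond. C3 and O2 each take one new bond to carbon, and the reacting atoms form a ring of five. C7-C8 drops to a single bond. C3-N9, drawn triple on the left, is drawn double on the right.

What the paths do not share is the pairing. The two ends of the double bond carry different groups, and that gives us a fork. On path 2 we write `FC(F)(F)[C:3]#[N+:9][O-:2].CC/[CH:8]=[CH:7]\C>>CC[C@@H:8]1[C:3](C(F)(F)F)=[N:9][O:2][C@@H:7]1C`. Here C3-C8 forms and O2-C7 forms. The ring closes with the ethyl-bearing carbon joined to C3 and the methyl-bearing carbon joined to O2. On path 1 we write `FC(F)(F)[C:3]#[N+:9][O-:2].CC/[CH:8]=[CH:7]\C>>CC[C@H:8]1[O:2][N:9]=[C:3](C(F)(F)F)[C@H:7]1C`. Here C3-C7 forms and O2-C8 forms, and the two groups have traded places in the ring. Each path makes one carbon-carbon bond and one carbon-oxygen bond, and the two products are isomers.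

One convention for the board: by bond order is meant the Wiberg bond order in the IAO basis, by charge the IAO charge, at B3LYP-D3(BJ)/def2-SVP.

What do we want to know? How far has each new bond come at the transition state of each path? How high is each barrier? Does anything at the transition state tell the two paths apart?

Take path 2. C3-C8 has covered 27% of the way to its product bond order at the transition state of path 2, and O2-C7 has covered 19% of the way to its product bond order. Now path 1, with the pairing swapped. C3-C7 has covered 27% of the way to its product bond order at the transition state of path 1, and O2-C8 has covered 18% of the way to its product bond order. Looking at the two structures, the transition state is early in both paths.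

Now the heights, and we need our convention for them: the level is ωB97M-V/def2-TZVP//B3LYP-D3(BJ)/def2-SVP in the gas phase and the energies are given in electronic energy, unless something else is named; a barrier is counted from the separated molecules. Let us write both barriers side by side. The barrier in electronic energy above the separated molecules at ωB97M-V/def2-TZVP//B3LYP-D3(BJ)/def2-SVP in the gas phase on path 2, 10.8 kcal/mol, and that on path 1, 10.5 kcal/mol, are about the same. As a gap, the barrier in electronic energy above the separated molecules at ωB97M-V/def2-TZVP//B3LYP-D3(BJ)/def2-SVP in the gas phase of path 1 and that of path 2 lie 0.3 kcal/mol apart, which counts as about the same. For the fork itself, path 1 and path 2 lie too close to name a winner.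

We can still look inside the two transition states. The two paths are about the same in the charge on C3 and the charge on O2, all at the transition state. Our eyes go next to the two carbons of the double bond. On each path we take the carbon that bonds to C3, then the carbon that bonds to O2. Path 2 has a charge of -0.14 e on C8 at the transition state of path 2 and a charge of -0.09 e on C7. Path 1 has a charge of -0.14 e on C7 at the transition state of path 1 and a charge of -0.10 e on C8.

And the closed rings at the end of each path? The reaction energy in electronic energy between the separate, relaxed molecules of the two sides at ωB97M-V/def2-TZVP//B3LYP-D3(BJ)/def2-SVP in the gas phase on path 2, -58.3 kcal/mol, and that on path 1, -58.5 kcal/mol, are about the same.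

Last, we take the barriers once more, from the method that gave us the structures. The barrier in electronic energy above the separated molecules at B3LYP-D3(BJ)/def2-SVP in the gas phase on path 2, 5.8 kcal/mol, and that on path 1, 5.5 kcal/mol, are about the same.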